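`[N-:9]=[N+:8]=[O:5].CN(C)C(=O)[CH:1]=[CH2:4]`

Which bonds have to be made and broken among N9, N8, O5, C4 and C1 can be read from the drawing: `[N-:9]=[N+:8]=[O:5].CN(C)C(=O)[CH:1]=[CH2:4]>>CN(C)C(=O)[C@@H:1]1[N:9]=[N:8][O:5][CH2:4]1`.

As drawn, from left to right, this step is a 1,3-dipolar cycloaddition of nitrous oxide to an alkene.

The left side holds two separate molecules. One is nitrous oxide, `[N-:9]=[N+:8]=[O:5]`, an open chain of three atoms in the order N9, N8, O5, joined by double bonds, with a formal negative charge on the terminal N9 and a formal positive charge on the central N8. The other is `[CH2:4]=[CH:1]C(=O)N(C)C`, an alkene whose double bond C4-C1 has a methylene end at C4, while C1 carries one hydrogen and the dimethylamide group, attached through its carbonyl carbon. The right side holds a single molecule, `CN(C)C(=O)[C@H:1]1[CH2:4][O:5][N:8]=[N:9]1`, with a five-membered ring that runs C1, N9, N8, O5, C4 and with no formal charges. Two bonds form. O5-C4 joins the oxygen end of the chain to the methylene end of the alkene, and N9-C1 joins the nitrogen end of the chain to the alkene carbon that bears the dimethylamide group. No bond is lost outright: C4-C1 drops to a single bond, and O5-N8 drops to a single bond. C1 is a stereocentre in the product, and the drawing gives it one configuration.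

The class is one in which two molecules become one; the geometries, the harmonic frequencies and the energies all come from one level, B3LYP-D3(BJ)/def2-SVP in the gas phase; both reaction energies are taken between the separate, relaxed molecules of the two sides, the reactant side's energy being taken off the product side's; 298.15 K, every species an ideal gas at 1 atm. The electronic reaction energy of this step, -8.1 kcal/mol, becomes 7.2 kcal/mol in free energy: the correction amounts to +15.3 kcal/mol. By itself the entropy term is +13.0 kcal/mol: of two molecules' translation and rotation only one molecule's is left in the product; beside the entropy term stands +2.3 kcal/mol of zero-point energy and thermal enthalpy. Taking every class together, over 22,021 computed steps in which two molecules become one, none larger than 28 non-hydrogen atoms, the median correction is +18.1 kcal/mol, four in five from +16.1 kcal/mol to +19.7 kcal/mol; without a class to go by, the estimate is the electronic reaction energy plus 18.1 kcal/mol, give or take 2.0 kcal/mol. The margin is too narrow for some kinds of joining, though, whose correction is only about 15 kcal/mol. Narrowed to this class (152 counted steps) the median correction is +14.3 kcal/mol and four in five fall between +13.6 kcal/mol and +15.3 kcal/mol; this step lies at the upper end of that range. For a further step of the class: add 14.3 kcal/mol to its electronic reaction energy to obtain the one in free energy; margin 1.0 kcal/mol (how far that range reaches from its median); the two margins come from how far the corrections scatter; the error of the level itself is in neither. For this step the coarser estimate is 10.0 kcal/mol, the computed value 7.2 kcal/mol: 2.8 kcal/mol away, outside the coarser rule's margin of 2.0 kcal/mol. The class's rule on this step: -8.1 kcal/mol plus 14.3 kcal/mol gives 6.2 kcal/mol, 1.0 kcal/mol from the computed 7.2 kcal/mol, inside the class's margin of 1.0 kcal/mol; of the two the class's rule lands nearer.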